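Student: For `C1C[C:6](=[CH2:3])[C:8]1=[CH2:4].c1cc(C[CH:9]=[O:1])ccn1>>c1cc(C[C@H:9]2[CH2:4][C:8]3=[C:6](CC3)[CH2:3][O:1]2)ccn1`, how much does the barrier depend on the level of theory?

Tutor: Begin with the bonds. Two new bonds have to be made, C4-C9 and C3-O1, and no bond is lost outright. C9-O1 drops to a single bond. C4-C8 drops to a single bond, and so does C6-C3, while C8-C6 rises to a double bond.

Now read the partners. C3 and C4 are the methylene ends of the diene, standing on C6 and C8 of its four-membered ring. C9 is the aldehyde carbon and O1 its oxygen, and a methylene link joins C9 to the pyridine ring. C4 reaches C9 and C3 reaches O1, so a six-membered ring closes in the product, fused to the four-membered ring along C8-C6. The step drawn here, read from left to right, is a hetero-Diels-Alder reaction of a diene with a heterodienophile.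

The saddle point and the minima on both sides were optimised at B3LYP-D3(BJ)/def2-SVP. At that saddle point the reacting atoms form a ring of six atoms, and the shape is endo. The other levels are single points on those structures. Two questions are open. How high is the barrier at each level? And what is the reaction energy at each level?

Unless something else is named, an energy here is an electronic energy at B3LYP-D3(BJ)/def2-SVP in the gas phase and a barrier is counted from the separated molecules. Take the shifts in turn, beginning with the first single point: from B3LYP-D3(BJ)/def2-SVP to M06-2X/6-31G(d)//B3LYP-D3(BJ)/def2-SVP the barrier, counted from the separated molecules, rises by 1.8 kcal/mol; both barriers are in electronic energy in the gas phase. Next, with the basis set kept and another functional in place, from B3LYP-D3(BJ)/def2-SVP to PBE0-D3(BJ)/def2-SVP//B3LYP-D3(BJ)/def2-SVP the barrier, counted from the separated molecules, falls by 2.5 kcal/mol; both barriers are in electronic energy in the gas phase. The third single point pairs that same functional with another basis set, and from B3LYP-D3(BJ)/def2-SVP to PBE0-D3(BJ)/def2-TZVP//B3LYP-D3(BJ)/def2-SVP the barrier, counted from the separated molecules, moves by 0.7 kcal/mol: the two values count as about the same; both barriers are in electronic energy in the gas phase. The fourth keeps that basis set under another functional, and from B3LYP-D3(BJ)/def2-SVP to ωB97X-D/def2-TZVP//B3LYP-D3(BJ)/def2-SVP the barrier, counted from the separated molecules, rises by 6.7 kcal/mol; both barriers are in electronic energy in the gas phase.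

Now the barriers themselves, in the same order, with the geometry's own level at the head. Keeping the structures of the saddle point and of the minima on both sides as B3LYP-D3(BJ)/def2-SVP gave them, the barrier in electronic energy above the separated molecules in the gas phase is 18.4 kcal/mol at B3LYP-D3(BJ)/def2-SVP, 20.2 kcal/mol at M06-2X/6-31G(d), 15.9 kcal/mol at PBE0-D3(BJ)/def2-SVP, 19.1 kcal/mol at PBE0-D3(BJ)/def2-TZVP and 25.1 kcal/mol at ωB97X-D/def2-TZVP.

The second question concerns the two ends of the path. For the geometry's own level, the calculation gives a -24.4 kcal/mol reaction energy in electronic energy between the separate, relaxed molecules of the two sides at B3LYP-D3(BJ)/def2-SVP in the gas phase. The first single point has a -31.7 kcal/mol reaction energy in electronic energy between the separate, relaxed molecules of the two sides at M06-2X/6-31G(d)//B3LYP-D3(BJ)/def2-SVP in the gas phase, and the second has a -33.6 kcal/mol reaction energy in electronic energy between the separate, relaxed molecules of the two sides at PBE0-D3(BJ)/def2-SVP//B3LYP-D3(BJ)/def2-SVP in the gas phase. The third single point has a -28.1 kcal/mol reaction energy in electronic energy between the separate, relaxed molecules of the two sides at PBE0-D3(BJ)/def2-TZVP//B3LYP-D3(BJ)/def2-SVP in the gas phase. The fourth completes the series with a -23.5 kcal/mol reaction energy in electronic energy between the separate, relaxed molecules of the two sides at ωB97X-D/def2-TZVP//B3LYP-D3(BJ)/def2-SVP in the gas phase.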